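The reactant `C[C:6](C)=[CH:2]/[C:1](N)=[CH:9]\O` is a chain of four conjugated carbon atoms, C6, C2, C1 and C9. C6 carries two methyl groups, C2 carries only a hydrogen atom, C1 carries the amino group, and C9 carries the hydroxyl group. In the product `CC1(C)C=C(N)[C@@H]1O` the same four atoms make up a four-membered ring, and the groups stay where they were.

Which bonds must change? C6-C9 forms and closes the ring. C6-C2 drops to a single bond, C1-C2 rises to a double bond, and C1-C9 drops to a single bond. No bond breaks. At the transition state the reacting atoms form a ring of four atoms.

What would one expect for the height of the climb? The forecaster reasoned that the amino and hydroxyl groups conjugate with the open chain. It reasoned that part of this stabilisation would be given up once C9 becomes saturated, and that building the small ring would cost energy as well. The forecaster thought that the two methyl groups on C6 would compress the chain angles and help closure (mistakenly, since C6 ends the chain and has no chain angle to compress), and that the hydroxyl group on C9 would ease the rotation of that terminus (probably also mistakenly, since the group points inward, cis to C2, where a donor usually hinders the rotation). Weighing these, the forecaster expected a barrier below that of a closure without substituents.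

Where would the saddle point lie, and what shape would the path have? The forecaster judged the ring to be the side of greater energy, so it expected a transition state like the product. The forecaster pictured one reorganisation of the bonds over one saddle, so it expected no intermediate and no plateau.

Now the calculation, with two conventions set down ahead of its numbers. For energies, unless something else is named, an energy here is an electronic energy at B3LYP-D3(BJ)/def2-SVP in the gas phase, and a barrier is counted from the minimum at the reactant end of the path. For the electronic structure, the charges are IAO charges and the bond orders are of Wiberg's kind, in the IAO basis.

The thing to watch along the path is the distance between the two termini of the chain. At the top of the profile, at 47% of the stretch of the path in which the bonds change the electronic energy at B3LYP-D3(BJ)/def2-SVP in the gas phase is 47.3 kcal/mol above the minimum at the reactant end of the path, with C6-C9 at 2.27 Å (bond order 0.47). As for the saddle point itself, the transition state lies at 47% of the stretch of the path in which the bonds change. On its position: the blind forecast that the transition state would be late does not hold: judged by how far the bond changes have come, the transition state is central.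

How high is the climb? The path's own level yields a 47.3 kcal/mol barrier in electronic energy above the minimum at the reactant end of the path at B3LYP-D3(BJ)/def2-SVP in the gas phase. A single-point energy on the same geometries gives a 49.6 kcal/mol barrier in electronic energy above the minimum at the reactant end of the path at ωB97M-V/def2-TZVP//B3LYP-D3(BJ)/def2-SVP in the gas phase. The blind forecast of 38.0 kcal/mol for the barrier in electronic energy above the minimum at the reactant end of the path at B3LYP-D3(BJ)/def2-SVP in the gas phase came out 9.3 kcal/mol too low.

Beyond the saddle point the question is where the termini stand close to the product end. There, at 96% of the stretch of the path in which the bonds change the electronic energy at B3LYP-D3(BJ)/def2-SVP in the gas phase is 24.1 kcal/mol above the minimum at the reactant end of the path, with C6-C9 at 1.77 Å (bond order 0.86).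

What remains is the shape of the profile as a whole, where the blind forecast that the path would run in one stage holds: the path has a single stage.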